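I start with the drawing: `COC(=O)[N-:8]/[N+:5](C)=[N:9]/C.C[C:4]#[C:6]CC#N>>COC(=O)[N:8]1[N:5](C)[N:9](C)[C:6](CC#N)=[C:4]1C`. I read the nitrogen chain of the left partner atom by atom. N8 is one end. It carries the ester group and a formal negative charge. N5 is the middle atom. It carries a methyl group and a formal positive charge. N9 is the other end, with a methyl group of its own, and N9-N5 is drawn double. Now the other partner. C4 and C6 are the two carbons of the triple bond. C4 carries a methyl group. C6 carries a methylene, and that methylene carries the cyano group. As drawn, from left to right, this step is a 1,3-dipolar cycloaddition of an azimine to an alkyne.

Now the right side of the arrow. The product as drawn holds a ring of five atoms. Going round it I read N8, N5, N9, C6, C4. Two bonds form: N9-C6 and N8-C4. N9-N5 drops to a single bond. C6-C4 is triple on the left of the arrow and double on the right. The formal charges on N8 and N5 are gone from the drawing. The ester group stays on N8. The methyl groups stay on N5, N9 and C4. The methylene with its cyano group stays on C6. That is all the structures tell me, and now I need numbers.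

The level is B3LYP-D3(BJ)/def2-SVP in the gas phase and the energies are given in electronic energy, unless something else is named; a barrier is counted from the complex of the two partners. The bond orders are of Wiberg's kind, in the IAO basis and the charges are IAO charges.

I take N9-C6 and N8-C4 and look at them near the start of the stretch. At 2% of the stretch of the path in which the bonds change the electronic energy at B3LYP-D3(BJ)/def2-SVP in the gas phase is 13.2 kcal/mol above the complex of the two partners, with N9-C6 at 2.63 Å (bond order 0.06), N8-C4 at 2.59 Å (0.06). The path runs in one stage.

Where does the transition state lie? The transition state lies at 44% of the stretch of the path in which the bonds change.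

How high is the barrier? The calculation finds a barrier in electronic energy above the complex of the two partners at B3LYP-D3(BJ)/def2-SVP in the gas phase that comes to 22.0 kcal/mol. Beside it stands a barrier in electronic energy above the complex of the two partners at ωB97M-V/def2-TZVP//B3LYP-D3(BJ)/def2-SVP in the gas phase that comes to 26.5 kcal/mol.

How far have the bond changes come at that point? Judged by how far the bond changes have come at the transition state, 31% on average (under 40% early, over 60% late), the transition state is early; the per cent of the stretch says where it lies on the way, which is another measure.

I go back to N9-C6 and N8-C4, now at the saddle point itself. At 44% of the stretch of the path in which the bonds change the electronic energy at B3LYP-D3(BJ)/def2-SVP in the gas phase is 22.0 kcal/mol above the complex of the two partners, with N9-C6 at 2.14 Å (bond order 0.35), N8-C4 at 2.17 Å (0.30). The point at 44% of that stretch is not the path's end: its energy stands 65.2 kcal/mol above the minimum at the product end of the path. The calculation gives a -43.2 kcal/mol reaction energy in electronic energy between the minima at the two ends of the path at B3LYP-D3(BJ)/def2-SVP in the gas phase.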